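In `C[BH-:8](C)[N+:6](C1OCCO1)=[C:2](C)C>>C[B:8](C)[N:6](C1OCCO1)[CH:2](C)C`, each of the two atoms between which the hydrogen passes carries two methyl groups: B8 bears them beside the hydrogen H8, and C2 bears them as the two ends of an isopropylidene unit on N6. N6, next to both reacting atoms, also carries a dioxolanyl group, attached through the ring carbon that lies between the two oxygen atoms.

As drawn, from left to right, this step is a hydride shift from boron to carbon in the Lewis adduct of a borane and an imine. The step starts from the Lewis adduct of the borane and the imine, and the B-N bond stays; the saddle point and the path are computed here for that adduct alone, in the gas phase.

The reactant is one overall neutral molecule with two formal charges: a negative charge on the four-coordinate boron B8 and a positive charge on N6, the nitrogen of the C2-N6 double bond. The product is also one molecule, an aminoborane with no formal charge on any atom, in which B8 is three-coordinate. The new bond on the product side is C2-H8, and C2 is now the central carbon of an isopropyl group on N6. The bond that is gone is B8-H8. C2-N6 drops to a single bond in the drawing of the product.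

Throughout this class one molecule becomes another; both reaction energies are taken between the reactant and the product, each at its lowest located minimum, the reactant side's energy being taken off the product side's; geometries, harmonic frequencies and energies are all computed at B3LYP-D3(BJ)/def2-SVP in the gas phase. For this step the calculation gives a reaction energy of -35.5 kcal/mol in electronic energy and of -33.4 kcal/mol with zero-point energy: its correction is +2.1 kcal/mol. Every vibration keeps some energy even at absolute zero, its zero-point energy; no molecule is gained or lost here, so the correction reflects stiffer or softer vibrations, not more or fewer of them. Over all 14,077 computed steps in which one molecule becomes another, whatever their class, none larger than 26 non-hydrogen atoms, the middle one of the corrections is 0.0 kcal/mol; four in five stay between -0.9 kcal/mol and +1.8 kcal/mol; for a step whose class is not counted, that gives: the electronic reaction energy as it stands, margin 1.8 kcal/mol. For the 90 steps counted in this class alone the correction has a median of +1.8 kcal/mol and spans +1.1 kcal/mol to +2.8 kcal/mol in four cases of five; this step lies inside that range. With the class known, add 1.8 kcal/mol to a further step's electronic reaction energy to get the one with zero-point energy, with a margin of 1.0 kcal/mol (how far that range reaches from its median); the two margins come from how far the corrections scatter; the error of the level itself is in neither. Here the rule by the count of molecules leaves -35.5 kcal/mol as it stands, and the calculation gives -33.4 kcal/mol: a gap of 2.1 kcal/mol, outside that rule's margin of 1.8 kcal/mol. By the class's rule the estimate is -35.5 kcal/mol plus 1.8 kcal/mol, or -33.7 kcal/mol: a gap of 0.3 kcal/mol to the computed -33.4 kcal/mol, inside that rule's margin of 1.0 kcal/mol; on this step the class's rule is the closer of the two.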